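Which groups sit at the atoms that react? The reaction as drawn is `Clc1cccc([C@H:4]2[CH:5]=[CH:6][CH2:2][N:7]=[N:3]2)c1>>Clc1cccc(/[CH:4]=[CH:5]/[CH:6]=[CH2:2])c1.[N:7]#[N:3]`. The step drawn here, read from left to right, is a retro-Diels-Alder loss of dinitrogen from a 3,6-dihydropyridazine to a diene.

C4 carries one hydrogen and a phenyl ring with a chlorine meta to the point of attachment, and it is a stereocentre as drawn. C2 is a methylene carbon with two hydrogens. C5 and C6, the carbons next to them, carry one hydrogen each, and N3 and N7 carry none.

What is the reactant? It is a six-membered ring, closed in the order C4, C5, C6, C2, N7, N3, with double bonds at C5-C6 and N7-N3.

Which bonds are lost? C4-N3 breaks and C2-N7 breaks. N3 and N7 leave as dinitrogen, and N7-N3 rises to a triple bond.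

What do the four carbons become? C4-C5 rises to a double bond, C6-C2 rises to a double bond, and C5-C6 drops to a single bond. The product is an open-chain diene, with the chlorophenyl ring on C4, a terminal methylene at C2, and E geometry drawn at C4-C5.

No structure was relaxed in a solvent model: each such model acts on the gas-phase geometries as they are; one level serves throughout, B3LYP-D3(BJ)/def2-SVP, and the energies are electronic; barriers are heights above the reactant at its lowest located minimum. This step has a barrier of 6.2 kcal/mol in the gas phase and one of 6.6 kcal/mol in a conductor-like polarizable continuum model of toluene, a shift of +0.4 kcal/mol with the change of medium. In the class as counted, 345 steps, the shift of the barrier has +1.0 kcal/mol as its median and +0.5 kcal/mol to +1.2 kcal/mol as the span of eight in ten; this step belongs to those counted and lies below that span. Turning to a further step of this class, the estimate of the barrier in the conductor-like model of toluene is the value in the gas phase plus 1.0 kcal/mol, the margin being 0.5 kcal/mol (so far does the span reach from its median); the margin is on the shift alone, not on how true the continuum model is. Taking this step as the case, 6.2 kcal/mol plus 1.0 kcal/mol is 7.2 kcal/mol, beside 6.6 kcal/mol computed in the conductor-like model of toluene, so that 0.6 kcal/mol lies between the two, outside the margin; the barrier in the gas phase, left as it is, lies 0.4 kcal/mol from the value computed in the conductor-like model of toluene: nearer than the rule's estimate.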